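Read the drawing before anything else: `[CH:4]#[N+:1][NH-:9].COc1ccc(C[C:8]#[CH:2])cc1>>COc1ccc(C[c:8]2[cH:4][n:1][nH:9][cH:2]2)cc1`. In the first molecule, C4 carries one hydrogen and is triply bonded to N1, which bears the formal positive charge. N9, on the other side of N1, carries one hydrogen and the formal negative charge. In the second molecule, C2 is the alkyne end with its one hydrogen, and C8 carries a methylene group that links it to a benzene ring with a methoxy group para to that link.

Which bonds must form? C4-C8 is one new bond and N9-C2 is the other. The product keeps the methylene group on C8 and the hydrogen on N9, and its ring runs through C8, C4, N1, N9 and C2.

The step drawn here, read from left to right, is a 1,3-dipolar cycloaddition of a nitrile imine to an alkyne.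

At the saddle point, the reacting atoms form a ring of five atoms. The saddle point and the minima on both sides were optimised at B3LYP-D3(BJ)/def2-SVP, and each other level here is a single point on those structures.

Three questions stay open. How high is the barrier at each level? How far apart do the two sides of the reaction lie? And how large is the shift against the geometry's own level?

What follows is electronic energy at B3LYP-D3(BJ)/def2-SVP in the gas phase, with each barrier counted from the separated molecules, wherever nothing else is named. For this step the calculation finds a barrier of 6.7 kcal/mol at B3LYP-D3(BJ)/def2-SVP in the gas phase, in electronic energy, above the separated molecules. A single point on the same structures yields a barrier of 6.0 kcal/mol at PBE0-D3(BJ)/def2-SVP//B3LYP-D3(BJ)/def2-SVP in the gas phase, in electronic energy, above the separated molecules. The next single point brings a barrier of 7.7 kcal/mol at PBE0-D3(BJ)/def2-TZVP//B3LYP-D3(BJ)/def2-SVP in the gas phase, in electronic energy, above the separated molecules. The series of barriers closes with a barrier of 8.8 kcal/mol at M06-2X/6-311+G(d,p)//B3LYP-D3(BJ)/def2-SVP in the gas phase, in electronic energy, above the separated molecules.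

Now the two ends of the step, at the same four levels and in the same sequence. The series opens with a -108.8 kcal/mol reaction energy at B3LYP-D3(BJ)/def2-SVP in the gas phase, in electronic energy, between the separate, relaxed molecules of the two sides. Next comes a -119.9 kcal/mol reaction energy at PBE0-D3(BJ)/def2-SVP//B3LYP-D3(BJ)/def2-SVP in the gas phase, in electronic energy, between the separate, relaxed molecules of the two sides. Then stands a -113.0 kcal/mol reaction energy at PBE0-D3(BJ)/def2-TZVP//B3LYP-D3(BJ)/def2-SVP in the gas phase, in electronic energy, between the separate, relaxed molecules of the two sides. The calculation ends this series with a -108.7 kcal/mol reaction energy at M06-2X/6-311+G(d,p)//B3LYP-D3(BJ)/def2-SVP in the gas phase, in electronic energy, between the separate, relaxed molecules of the two sides.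

What remains is the shift of the barrier against the geometry's own level.

In electronic energy in the gas phase, the change from B3LYP-D3(BJ)/def2-SVP to PBE0-D3(BJ)/def2-SVP//B3LYP-D3(BJ)/def2-SVP moves the barrier, counted from the separated molecules, by 0.7 kcal/mol: the two values count as about the same. The next shift on these structures concerns the last barrier told. In electronic energy in the gas phase, the change from B3LYP-D3(BJ)/def2-SVP to M06-2X/6-311+G(d,p)//B3LYP-D3(BJ)/def2-SVP raises the barrier, counted from the separated molecules, by 2.1 kcal/mol.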